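Let us start with what stands on the board. Our diene is `C/[CH:4]=[CH:3]/[CH:7]=[CH2:5]`: four carbons in a row, C5, C7, C3 and C4, with a methyl group on C4 and only hydrogens on C5. Our other molecule is `C[N:6]=[O:9]`, a nitrogen-oxygen double bond with a methyl group on N6 and nothing further on O9. Each molecule has two unlike ends. On every path two bonds form between the diene ends and the heteroatoms, and a six-membered ring closes. N6-O9 drops to a single bond, C5-C7 and C3-C4 drop to single bonds, and C3-C7 rises to a double bond.

The fork is a question of which end goes to which. On the meta paths, `C/[CH:4]=[CH:3]/[CH:7]=[CH2:5].C[N:6]=[O:9]>>C[C@H:4]1[CH:3]=[CH:7][CH2:5][N:6](C)[O:9]1`, C5-N6 and C4-O9 form, and both the exo and the endo meta path end at `C[C@H:4]1[CH:3]=[CH:7][CH2:5][N:6](C)[O:9]1`. On the ortho paths C4-N6 and C5-O9 form; the exo ortho path ends at `C[C@@H]1C=CCON1C` and the endo ortho path at `C[C@H]1C=CCON1C`. These two drawings are mirror images, and the hand drawn is arbitrary: each path gives both enantiomers. Exo and endo are then two names for the same set of changing bonds, and at each transition state the reacting atoms form a ring of six atoms.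

The forecaster reasoned that nitrogen would be the more electrophilic end and that the carbon-nitrogen bond would be the stronger of the new bonds. It reasoned that this bond would prefer to form at C4. The forecaster expected that the ortho paths would therefore have the lower barriers. The forecaster judged that endo would lie slightly below exo in both families. It thought that regiochemistry would matter more than the endo or exo choice.

What follows is electronic energy at ωB97M-V/def2-TZVP on geometries from B3LYP-D3(BJ)/def2-SVP in the gas phase wherever nothing else is named, with each barrier counted from the separated molecules. As to the four barriers, the blind forecast that the barriers would rise in the order the endo ortho path, the exo ortho path, the endo meta path and the exo meta path does not hold: in rising order of the barrier in electronic energy above the separated molecules at ωB97M-V/def2-TZVP//B3LYP-D3(BJ)/def2-SVP in the gas phase: the endo ortho path, 12.4 kcal/mol, and the endo meta path, 13.0 kcal/mol, about the same; the exo meta path, 20.3 kcal/mol, and the exo ortho path, 21.1 kcal/mol, about the same.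

For the two endo paths the calculation finds that the barrier in electronic energy above the separated molecules at ωB97M-V/def2-TZVP//B3LYP-D3(BJ)/def2-SVP in the gas phase of the endo ortho path and that of the endo meta path lie 0.6 kcal/mol apart, which counts as about the same. The endo ortho path and the endo meta path lie too close to name a winner. Within the ortho pair, the barrier in electronic energy above the separated molecules at ωB97M-V/def2-TZVP//B3LYP-D3(BJ)/def2-SVP in the gas phase of the endo ortho path lies 8.7 kcal/mol below that of the exo ortho path. Turning to the products in the calculation, in rising order of the reaction energy in electronic energy between the separate, relaxed molecules of the two sides at ωB97M-V/def2-TZVP//B3LYP-D3(BJ)/def2-SVP in the gas phase: the endo meta path, -36.4 kcal/mol, and the exo meta path, -36.4 kcal/mol, about the same; the endo ortho path, -31.9 kcal/mol, and the exo ortho path, -31.9 kcal/mol, about the same.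

Now we go to the transition states themselves. Charges are IAO charges and bond orders are Wiberg bond orders in the IAO basis, at B3LYP-D3(BJ)/def2-SVP. The transition state is early in all four paths. With C5-N6 and C4-O9 on the board, on average the two forming bonds stand at 39% of their change in bond order at the transition state of the exo meta path. Those two bonds again, now in the endo arrangement: on average the two forming bonds stand at 30% of their change in bond order at the transition state of the endo meta path, and C5-N6 is further along than C4-O9 at the transition state of the endo meta path. Over to C4-N6 and C5-O9: on average the two forming bonds stand at 40% of their change in bond order at the transition state of the exo ortho path, and C4-N6 is further along than C5-O9 at the transition state of the exo ortho path. In the endo arrangement of that pair, on average the two forming bonds stand at 29% of their change in bond order at the transition state of the endo ortho path, and at the transition state of the endo ortho path, C4-N6 is further along than C5-O9.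

How even are the two forming bonds on each path? In rising order of the synchronicity at the transition state: the endo ortho path, 0.50, and the endo meta path, 0.51, about the same; the exo meta path, 0.77, and the exo ortho path, 0.79, about the same. What of N6, the atom that carries the methyl group on every path? In rising order of the charge on N6 at the transition state: the exo meta path, 0.03 e, and the exo ortho path, 0.03 e, about the same; the endo meta path, 0.09 e, and the endo ortho path, 0.09 e, about the same.

Does the barrier go along with how far the forming bonds have come at the transition state?

Among the four paths, in every pair that differs in both, the lower barrier in electronic energy above the separated molecules at ωB97M-V/def2-TZVP//B3LYP-D3(BJ)/def2-SVP in the gas phase goes with the smaller mean share of their change in bond order that the two forming bonds have made at the transition state.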